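Question: which bonds change, and between which labelled atoms, in the step `O=[C:3]1[CH2:1][C:2](c2ccccc2Cl)=[C:6](C(F)(F)F)[CH2:5][O:7]1>>O=[C:3]=[O:7].FC(F)(F)[C:6]([C:2](c1ccccc1Cl)=[CH2:1])=[CH2:5]`?

As drawn, from left to right, this step is a retro-hetero-Diels-Alder loss of carbon dioxide from a 3,6-dihydro-2-pyranone to a diene.

The pyranone `O=[C:3]1[CH2:1][C:2](c2ccccc2Cl)=[C:6](C(F)(F)F)[CH2:5][O:7]1` is a six-membered ring of five carbons and one oxygen, and its drawn double bond is C2-C6. C2 carries a phenyl ring with a chlorine on the carbon next to the point of attachment. C6 carries the trifluoromethyl group. Neither of these two alkene carbons holds a hydrogen. C1 is a methylene group joined to C2 and to C3, and C5 is a methylene group joined to C6 and to O7. C3 is the carbonyl carbon of the ring's ester group: it bears the exocyclic oxygen and a single bond to the ring oxygen O7.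

Two bonds of the ring break: C1-C3 breaks, and C5-O7 breaks. These two cuts split the ring into two molecules. One of them consists of C3 and its two oxygens: O7-C3 rises to a double bond, which gives carbon dioxide, `O=C=O`. The other is a chain of the four carbons C1, C2, C6 and C5. In this chain, C1-C2 rises to a double bond, C6-C5 rises to a double bond, and C2-C6 drops to a single bond. The result is the diene `[CH2:1]=[C:2]([C:6](=[CH2:5])C(F)(F)F)c1ccccc1Cl`, with C1 and C5 as its methylene ends.

One level serves throughout, B3LYP-D3(BJ)/def2-SVP, and the energies are electronic; nothing was optimised in a solvent model: the gas-phase geometries are kept, and the energy in such a model is computed on them as they are; a barrier is counted from the reactant at its lowest located minimum.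

This step's barrier stands at 40.6 kcal/mol in the gas phase and at 40.1 kcal/mol in a conductor-like polarizable continuum model of toluene; that makes a shift of -0.5 kcal/mol.

With 493 steps of this class counted, eight of ten shifts lie from -2.2 kcal/mol to -0.4 kcal/mol, around a median of -1.2 kcal/mol; this step belongs to those counted and lies within that span.

If a further step of this class is in question, the class's rule gives that step's barrier in the conductor-like model of toluene as the one in the gas phase less 1.2 kcal/mol, the margin being 1.0 kcal/mol (so far does the span reach from its median); the margin takes up the spread of the shift: how near a continuum model comes to a real solvent is another matter; more than half of the median shift is margin here (1.0 kcal/mol of 1.2 kcal/mol): the direction carries to a further step, the size much less so.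

Taking this step as the case, 40.6 kcal/mol less 1.2 kcal/mol is 39.4 kcal/mol; the calculation in the conductor-like model of toluene gives 40.1 kcal/mol; the two lie 0.7 kcal/mol apart, inside the margin; had nothing been taken off, only 0.5 kcal/mol would lie between the two: this step is served better without the rule.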